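Question: in `CC(C)(C1CC1)[C:6]#[CH:1].C[BH:4]C>>CC(C)(C1CC1)[C:6](=[CH2:1])[B:4](C)C`, C6-B4 and C1-H4 have to be made and B4-H4 has to be broken; what does each side consist of, and what sits at these atoms?

As drawn, from left to right, this step is a hydroboration of an alkyne by a free monomeric borane, boron and hydrogen adding to one side over four centres.

The left side holds two molecules. The alkyne `[CH:1]#[C:6]C(C)(C)C1CC1` has its triple bond between C6 and C1. C1 is the terminal carbon and bears one hydrogen. C6 bears no hydrogen; its other neighbour is a carbon that carries two methyl groups and a cyclopropyl ring. The borane `C[BH:4]C` has B4 at its centre, bonded to two methyl groups and to H4.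

The right side holds one molecule, `[CH2:1]=[C:6]([B:4](C)C)C(C)(C)C1CC1`, in which C6 and C1 are joined by a double bond. H4 passes from B4 to C1, which now bears two hydrogens and is a methylene end. B4 stands on C6, the inner carbon of the former alkyne. In the product, B4 has three carbon neighbours, C6 and two methyl carbons, and no hydrogen. C6 has three neighbours as well: C1, B4 and the carbon with the two methyl groups and the cyclopropyl ring.

The energies are electronic, in the gas phase; one set of geometries, optimised at B3LYP-D3(BJ)/def2-SVP, serves both levels; a reaction energy is the difference between the separate, relaxed molecules of the two sides. For this step the calculation gives a reaction energy of -46.5 kcal/mol at B3LYP-D3(BJ)/def2-SVP and of -43.3 kcal/mol at ωB97M-V/def2-TZVP: a shift of +3.2 kcal/mol. Within the class, over 104 counted steps, the shift has a median of +3.6 kcal/mol, eight of ten from +2.8 kcal/mol to +4.4 kcal/mol; this step is among those counted and lies inside that span. Given a further step of the class, the estimate of the reaction energy at ωB97M-V/def2-TZVP is the value at B3LYP-D3(BJ)/def2-SVP plus 3.6 kcal/mol; 0.8 kcal/mol is the margin (how far that span reaches from its median); that margin is on the change of level alone. Worked on this step, -46.5 kcal/mol plus 3.6 kcal/mol makes -42.9 kcal/mol; the value computed at ωB97M-V/def2-TZVP is -43.3 kcal/mol, 0.4 kcal/mol away, inside the margin.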